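The forecaster could see the drawn structures, the list of bonds that change, the method and the medium; it saw no energy, no length and no bond order. The reaction is `[H]/N=[C:6](\[NH:9][C:1](=O)C(=O)O)[CH2:5]N>>N[CH2:5][C:1](=O)C(=O)O.N=[C:6]=[NH:9]`. In the reactant `[H]/N=[C:6](/[CH2:5]N)[NH:9][C:1](=O)C(=O)O`, C6 carries the methylene carbon C5 and the nitrogen N9, and N9 is bonded to the carbonyl carbon C1. On the product side stand two molecules, `N[CH2:5][C:1](=O)C(=O)O` and `N=[C:6]=[NH:9]`. Between the two pictures C5-C1 forms, C5-C6 breaks and N9-C1 breaks. The four reacting atoms C5, C6, N9 and C1 make up a ring of four at the saddle point.

The forecaster reasoned that an exchange of sigma bonds within such a small ring has no easy electronic way open to it. It reasoned that there is no proton to shuttle, and that two bonds would have to be given up while only one is being made. The forecaster judged that the substituents should offer scant help. It thought that the cumulated product would repay few of the costs, and, mistakenly, that C5 should carry no group able to steady a developing charge; in fact the amino group on C5 can steady a positive one. The forecaster argued, probably mistakenly, that the acid group next to C1 would make that carbon a poor partner for the migrating carbon (such a group makes a carbonyl carbon more electrophilic). On the barrier it therefore expected a very high value. The forecaster held that the product pair would be the poorer side in energy, so that the saddle point should look like the products. It expected C5-C6 to be stretched a long way, and it expected N9-C1 to be somewhat shorter yet clearly broken.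

Geometry comes before energy. At the saddle point the calculation gives 2.20 Å for C5-C1 and 2.47 Å for C5-C6 and 1.47 Å for N9-C1 at the transition state. How far each bond has changed needs a definition: the bond orders are of Wiberg's kind, in the IAO basis and the charges are IAO charges, at B3LYP-D3(BJ)/def2-SVP on the data set's geometries. For the two breaking bonds, the bond order of C5-C6 at the transition state, 0.18, is smaller than that of N9-C1, 0.85. The calculation also gives a C5-C1 bond order of 0.33 at the transition state and an N9-C6 bond order of 1.46. Expressed as shares of the change between reactant and product, C5-C6 stands at 81% of its change in bond order, and N9-C1 stands at 30% of its change in bond order. For the forming bond, C5-C1 stands at 33% of its change in bond order. As an average, the three forming and breaking bonds have made 48% of their change in bond order on average. The spread among the bonds is expressed by a synchronicity of 0.66 at the transition state.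

For the energies a convention is needed: the level is B3LYP-D3/TZVP in the gas phase and the energies are given in electronic energy, unless something else is named; a barrier is counted from the reactant as the data set optimised it on its own. The energies are the RGD1 data set's own, at B3LYP-D3/TZVP; the set assigned the saddle point to this reaction with a trained classifier and reports no path followed from it at a DFT level; bond orders and charges are ours, at B3LYP-D3(BJ)/def2-SVP on the data set's geometries. What is and is not shown about the assignment of this saddle point is contained in that statement. The calculation gives a barrier of 88.1 kcal/mol in electronic energy at B3LYP-D3/TZVP in the gas phase (above the reactant as the data set optimised it on its own). Between the two sides it gives a reaction energy of 32.4 kcal/mol in electronic energy at B3LYP-D3/TZVP in the gas phase (between the molecules of the two sides, each as the data set optimised it on its own). For the back reaction it gives a reverse barrier of 55.6 kcal/mol in electronic energy at B3LYP-D3/TZVP in the gas phase (above the separate products, each as the data set optimised it on its own).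

The verdicts can now be taken item by item. On the height: the blind forecast of 72.0 kcal/mol for the barrier in electronic energy at B3LYP-D3/TZVP in the gas phase (above the reactant as the data set optimised it on its own) came out 16.1 kcal/mol too low. On the carbon-carbon bond that breaks: the blind forecast of 2.15 Å for C5-C6 at the transition state came out 0.32 Å too short. On the amide bond: the forecast of 1.95 Å for N9-C1 came out 0.48 Å too long. On the position of the saddle point: the blind forecast that the transition state would be late does not hold: the transition state is central.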